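`c1ccc(-[n:1]2[n:8][cH:6][n:4][n:3]2)cc1`

A phenyl group sits on N1 and a hydrogen on C6, and N8, N4 and N3 carry no group at all. The ring that holds them has five members, four nitrogens and one carbon. Within it N1 is joined to N8 and N3, while C6 is joined to N8 and N4. The reaction as drawn is `c1ccc(-[n:1]2[n:8][cH:6][n:4][n:3]2)cc1>>c1ccc([N-:1][N+:8]#[CH:6])cc1.[N:4]#[N:3]`. As drawn, from left to right, this step is a loss of dinitrogen from a 2-substituted tetrazole to a nitrile imine. Two bonds break, C6-N4 and N1-N3. N3 and N4 leave as dinitrogen, and C6 and N8 are drawn joined by a triple bond, with a negative charge on N1 and a positive one on N8.

The forecaster reasoned that the triple bond of the departing dinitrogen would have to pay for the lost stabilisation of the ring and for a reactive charge-separated dipole. It concluded that the barrier would be one calling for strong heating. The forecaster argued that N1-N3 would be weak as a single bond between two nitrogens, and that charge passing from N1 into the phenyl group would weaken it further. The forecaster expected C6-N4 to be stronger and to hold until the triple bond to N8 had developed. It therefore expected N1-N3 to change ahead of C6-N4. The forecaster pictured both breaks within one concerted motion, in a single stage with no intermediate. It judged that a nitrile imine of high energy would make the reaction moderately uphill, and that the transition state should be central, with both bonds lengthened and neither gone.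

Charges are IAO charges and bond orders are Wiberg bond orders in the IAO basis. The setting, unless another is named: electronic energy, B3LYP-D3(BJ)/def2-SVP, the gas phase, with a barrier measured from the minimum at the reactant end of the path. The bonds to watch are C6-N4 and N1-N3. 2% of the way along the stretch of the path in which the bonds change, the electronic energy at B3LYP-D3(BJ)/def2-SVP in the gas phase lies 10.5 kcal/mol above the minimum at the reactant end of the path; C6-N4 measures 1.36 Å (bond order 1.32), N1-N3 measures 1.45 Å (1.15).

How do N1-N3 and C6-N4 move along the stretch? N1-N3 is half changed at 30% of the stretch of the path in which the bonds change; C6-N4 is half changed at 61% of that stretch. The blind forecast that N1-N3 would change before C6-N4 along the path holds: along the path C6-N4 lags behind N1-N3. For the form of the path, the forecast that the path would run in one stage does not hold: the path runs in two stages through a single transition state, with no minimum between them.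

Where does the transition state lie? The transition state is reached at 66% of the stretch of the path in which the bonds change. Concerning its position, the blind forecast that the transition state would be central does not hold: early or late is judged here by the bond orders: on average the two breaking bonds have come 70% of their way at the transition state (early under 40%, late over 60%), which makes it late; the place on the way, in per cent of the stretch, is a second measure.

The height of that transition state comes out as a barrier of 48.4 kcal/mol in electronic energy above the minimum at the reactant end of the path at ωB97M-V/def2-TZVP//B3LYP-D3(BJ)/def2-SVP in the gas phase. The profile along the path gives a barrier of 40.6 kcal/mol in electronic energy above the minimum at the reactant end of the path at B3LYP-D3(BJ)/def2-SVP in the gas phase. The blind forecast of 40.0 kcal/mol for the barrier in electronic energy above the minimum at the reactant end of the path at B3LYP-D3(BJ)/def2-SVP in the gas phase turned out 0.6 kcal/mol too low, which counts as a hit.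

The bonds to read next are C6-N4 and N1-N3 once more. 75% of the way along the stretch of the path in which the bonds change, the electronic energy at B3LYP-D3(BJ)/def2-SVP in the gas phase lies 38.8 kcal/mol above the minimum at the reactant end of the path; C6-N4 measures 1.95 Å (bond order 0.34), N1-N3 measures 2.33 Å (0.18). The path goes on beyond the point at 75% of that stretch: the energy there is still 19.7 kcal/mol above the minimum at the product end of the path. The calculation gives a reaction energy of 19.1 kcal/mol in electronic energy between the minima at the two ends of the path at B3LYP-D3(BJ)/def2-SVP in the gas phase.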